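Let us put the two structures on the board, `O=[C:9]1CC=N[CH:8]1[C-:3]=[NH2+:4]` on the left and `O=[C:9]1CC=N[CH:8]=[C:3]1[NH2:4]` on the right, and begin where the forecaster began. The forecaster thought of the reactant as a carbene with an amino group on the divalent carbon C3. It reasoned that the carbonyl carbon C9 would slide from C8 over to C3, partly bonded to both carbons on the way.

What we can read off the drawings ourselves is plain enough. C3 hangs outside a five-membered ring, attached to C8, and C8 carries C9 as its ring neighbour. In the product C3 has entered the ring, which now counts six atoms. For that, C9-C3 forms and C9-C8 breaks. On paper C3-N4 drops to a single bond and C3-C8 rises to a double bond. The reacting carbons C3, C8 and C9 make a ring of three atoms at the saddle point.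

Now the rest of the forecast. The forecaster expected the step to release a great deal of energy, because a divalent carbon would be turned into part of a conjugated ring. It reasoned that the amino group would tame the carbene and so push the barrier up, while it thought that an acyl carbon should migrate readily. Weighing these against each other, the forecaster guessed a barrier of middling height. The forecaster argued that a step so rich in released energy should have a transition state that looks like the reactant. It expected the breaking bond to be stretched only somewhat, and it expected the forming bond to be still long.

We turn to the calculation, and we start with geometry. In the reactant minimum we find a C9-C8 distance of 1.53 Å at the reactant end of the path. At the saddle point that same bond shows a C9-C8 distance of 1.74 Å at the transition state. On this bond, the forecast of 1.75 Å for C9-C8 was 0.01 Å too long, which counts as a hit. The other side of the triangle is the new bond, and the optimised structure has a C9-C3 distance of 1.84 Å. The forecast of 2.05 Å for C9-C3 was 0.21 Å too long. Once the migration is over, we arrive at a C9-C3 distance of 1.49 Å at the product end of the path.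

The motion across the saddle point comes next. The vibrational analysis has a single imaginary frequency of 481i cm-1, and within that mode C9-C3 makes up 71% of the stretching of the two forming and breaking bonds in the imaginary mode.

Lengths are one measure, bond orders another, and a word on terms is due: by bond order is meant the Wiberg bond order in the IAO basis, by charge the IAO charge, at B3LYP-D3(BJ)/def2-SVP. The triangle carries a bond order of 0.48 for C9-C3 at the transition state and a bond order of 0.60 for C9-C8. The other two bonds at C3 come with a bond order of 1.46 for C3-N4 and a bond order of 1.18 for C3-C8. As for the course of the path, along the path the bonds change in one stage. Counted as progress, the two forming and breaking bonds have made 41% of their change in bond order on average at the transition state. Where does that place the saddle point between the two minima? The blind forecast that the transition state would be early does not hold: the transition state is central.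

That leaves the energies, and we fix the convention for them: what follows is electronic energy at ωB97M-V/def2-TZVP on geometries from B3LYP-D3(BJ)/def2-SVP in the gas phase wherever nothing else is named, with each barrier counted from the minimum at the reactant end of the path. The whole step comes out with a -40.1 kcal/mol reaction energy in electronic energy between the minima at the two ends of the path at ωB97M-V/def2-TZVP//B3LYP-D3(BJ)/def2-SVP in the gas phase. For the climb to the three-membered arrangement the calculation gives a barrier of 17.7 kcal/mol in electronic energy above the minimum at the reactant end of the path at ωB97M-V/def2-TZVP//B3LYP-D3(BJ)/def2-SVP in the gas phase. Concerning that height, the blind forecast of 15.0 kcal/mol for the barrier in electronic energy above the minimum at the reactant end of the path at ωB97M-V/def2-TZVP//B3LYP-D3(BJ)/def2-SVP in the gas phase was 2.7 kcal/mol too low.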